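Two molecules are drawn. In the azide `Clc1ccc([N:2]=[N+:6]=[N-:8])cc1`, N2 carries the chlorophenyl ring, N6 stands in the middle of the chain, and N8 is the terminal nitrogen. In the alkene `N#C[C:7](C#N)=[CH2:9]`, C7 bears both cyano groups, and C9 is the methylene end. Each molecule brings one substituted and one unsubstituted reacting atom at the ends of its reacting unit.

Which atom can meet which? Two orientations exist. In one, N2 goes to C7 and N8 to C9, the path named substituted carbon at substituted nitrogen: `Clc1ccc([N:2]=[N+:6]=[N-:8])cc1.N#C[C:7](C#N)=[CH2:9]>>N#C[C:7]1(C#N)[N:2](c2ccc(Cl)cc2)[N:6]=[N:8][CH2:9]1`. In the other, N2 goes to C9 and N8 to C7, the path named substituted carbon at terminal nitrogen: `Clc1ccc([N:2]=[N+:6]=[N-:8])cc1.N#C[C:7](C#N)=[CH2:9]>>N#C[C:7]1(C#N)[N:8]=[N:6][N:2](c2ccc(Cl)cc2)[CH2:9]1`. Two bonds form on each path, a ring of five atoms closes, and C7-C9 and N2-N6 each drop to a single bond.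

What would one expect from the structures alone? The forecaster reasoned that the two cyano groups on C7 would pull electron density out of the double bond. It expected that the azide would supply the electrons and the alkene would accept them. The forecaster expected the largest lobe of the azide's filled orbital on N2. It expected the empty orbital of the alkene to be concentrated on C9. The forecaster reasoned that matching these lobes would join N2 to C9 and N8 to C7. The forecaster argued that the rival orientation would be an orbital mismatch. The forecaster expected that the substituted carbon at terminal nitrogen path would have the lower barrier. The forecaster guessed a figure for the gap between the two barriers as well.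

Unless something else is named, an energy here is an electronic energy at ωB97M-V/def2-TZVP on geometries from B3LYP-D3(BJ)/def2-SVP in the gas phase and a barrier is counted from the separated molecules. On the order of the two barriers, the blind forecast that the substituted carbon at terminal nitrogen path would have the lower barrier holds: the barrier in electronic energy above the separated molecules at ωB97M-V/def2-TZVP//B3LYP-D3(BJ)/def2-SVP in the gas phase on the substituted carbon at substituted nitrogen path, 17.9 kcal/mol, is higher than that on the substituted carbon at terminal nitrogen path, 15.7 kcal/mol. The blind forecast of 5.0 kcal/mol for the gap by which the substituted carbon at terminal nitrogen path would lie below the other, both barriers taken in electronic energy above the separated molecules at ωB97M-V/def2-TZVP//B3LYP-D3(BJ)/def2-SVP in the gas phase, came out 2.8 kcal/mol too large. In the calculation, the barrier in electronic energy above the separated molecules at ωB97M-V/def2-TZVP//B3LYP-D3(BJ)/def2-SVP in the gas phase of the substituted carbon at substituted nitrogen path lies 2.2 kcal/mol above that of the substituted carbon at terminal nitrogen path. At ωB97M-V/def2-TZVP, the substituted carbon at terminal nitrogen path is favoured over the substituted carbon at substituted nitrogen path, of the paths computed. Only part of the levels tried name this same path.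

What do the saddle points behind these barriers look like? On the substituted carbon at substituted nitrogen path the reacting atoms form a ring of five atoms. The saddle point shows lengths of 2.33 Å for N2-C7 and 1.88 Å for N8-C9 at the transition state of the substituted carbon at substituted nitrogen path. Its rival shows lengths of 1.92 Å for N2-C9 and 2.37 Å for N8-C7 at the transition state of the substituted carbon at terminal nitrogen path.

How do the two forming bonds share the work? The bond orders are of Wiberg's kind, in the IAO basis, at B3LYP-D3(BJ)/def2-SVP. Set side by side, the mean share of their change in bond order that the two forming bonds have made at the transition state of the substituted carbon at terminal nitrogen path, 37%, and that at the transition state of the substituted carbon at substituted nitrogen path, 37%, are about the same. Turning to the balance between the forming bonds, the synchronicity at the transition state of the substituted carbon at terminal nitrogen path, 0.71, is larger than that at the transition state of the substituted carbon at substituted nitrogen path, 0.62. At the transition state of the substituted carbon at substituted nitrogen path, N8-C9 is further along than N2-C7. As for the position along the path, the transition state is early in both paths.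

What of the products? They differ in the neighbour of C7: the nitrogen with the chlorophenyl ring in one, the terminal nitrogen of the azide in the other. Between these two rings, the reaction energy in electronic energy between the separate, relaxed molecules of the two sides at ωB97M-V/def2-TZVP//B3LYP-D3(BJ)/def2-SVP in the gas phase on the substituted carbon at terminal nitrogen path, -20.2 kcal/mol, and that on the substituted carbon at substituted nitrogen path, -20.0 kcal/mol, are about the same.

What do the barriers look like at the geometry's own level? The barrier in electronic energy above the separated molecules at B3LYP-D3(BJ)/def2-SVP in the gas phase on the substituted carbon at terminal nitrogen path, 10.9 kcal/mol, and that on the substituted carbon at substituted nitrogen path, 10.6 kcal/mol, are about the same.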